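On seeing the structures, the forecaster thought of a four-centre fragmentation. We have the reactant `[H]/N=[C:1](/C)[NH:6][C:3](=O)[OH:2]` on the board, and beside it the two products, `[H]/N=[C:1](/C)[OH:2]` and `O=[C:3]=[NH:6]`. Reading the drawings ourselves: C1 carries an imine nitrogen, a methyl group and N6. N6 is bonded to C3, and C3 carries a doubly bonded oxygen and the hydroxyl oxygen O2. Between reactant and products, C1-O2 forms, N6-C1 breaks and C3-O2 breaks. The atoms C1, N6, C3 and O2 make a ring of four at the saddle point.

Now the forecaster's reasoning, kept brief. The forecaster argued that a four-membered arrangement of this kind would offer poor orbital overlap, and it reasoned that the barrier should be raised on that account. The forecaster thought that some features would help. It reasoned that C3 should be ready to become the middle carbon of the cumulated product. It reasoned that the lone pair on N6 would feed the new carbon-nitrogen double bond. The forecaster held that the imine nitrogen would make C1 open to attack by O2. Against this, the forecaster reasoned that two single bonds would have to be given up in one step, and that splitting one molecule into two should cost electronic energy. The forecaster concluded that the transition state should be central, and it expected both carbon-oxygen distances to be stretched beyond a normal bond.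

We turn to the geometry of the saddle point. The calculation gives 1.80 Å for C1-O2 and 2.09 Å for N6-C1 and 1.60 Å for C3-O2 at the transition state. For anything on bonding we need a convention: bond orders are Wiberg bond orders in the IAO basis and charges are IAO charges, at B3LYP-D3(BJ)/def2-SVP on the data set's geometries. With that, the calculation gives a C1-O2 bond order of 0.45 at the transition state, an N6-C1 bond order of 0.29 and a C3-O2 bond order of 0.61. The fourth side of the ring comes out with an N6-C3 bond order of 1.52. On how far each bond has come: C1-O2 has made 42% of its change in bond order, and C3-O2 has made 43% of its change in bond order. For the carbon-nitrogen bond of the amidine, N6-C1 has made 74% of its change in bond order. Set against the two carbon-oxygen bonds in the ring: at the transition state, C1-O2 is less advanced than N6-C1, and N6-C1 is further along than C3-O2 at the transition state. Averaged over the ring, the three forming and breaking bonds have made 53% of their change in bond order on average at the transition state. The charges on the four ring atoms, as the calculation gives them, are C1 with a charge of 0.39 e, N6 with a charge of -0.56 e and C3 with a charge of 0.53 e, and beside them stands O2 with a charge of -0.47 e.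

Next we ask how high the saddle point stands, and for that we fix what an energy means on this board: unless something else is named, an energy here is an electronic energy at B3LYP-D3/TZVP in the gas phase, and a barrier is counted from the reactant as the data set optimised it on its own. The energies are the RGD1 data set's own, at B3LYP-D3/TZVP; the set assigned the saddle point to this reaction with a trained classifier and reports no path followed from it at a DFT level; bond orders and charges are ours, at B3LYP-D3(BJ)/def2-SVP on the data set's geometries. The calculation gives a 69.1 kcal/mol barrier in electronic energy at B3LYP-D3/TZVP in the gas phase (above the reactant as the data set optimised it on its own). For the two sides of the step it gives a reaction energy of 18.1 kcal/mol in electronic energy at B3LYP-D3/TZVP in the gas phase (between the molecules of the two sides, each as the data set optimised it on its own). For the back reaction, in which the two products rejoin, it gives a 51.0 kcal/mol reverse barrier in electronic energy at B3LYP-D3/TZVP in the gas phase (above the separate products, each as the data set optimised it on its own).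

We go through the guesses one at a time. On the look of the transition state: the blind forecast that the transition state would be central holds: the saddle point is central. On the forming bond: the blind forecast of 1.85 Å for C1-O2 at the transition state came out 0.05 Å too long, which counts as a hit. On the breaking carbon-oxygen bond: the forecast of 1.90 Å for C3-O2 came out 0.30 Å too long. On the height of the step: the blind forecast of 40.0 kcal/mol for the barrier in electronic energy at B3LYP-D3/TZVP in the gas phase (above the reactant as the data set optimised it on its own) came out 29.1 kcal/mol too low.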